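The reactant is an allyl vinyl ether: one oxygen joins a vinyl group to a carbon that also carries fluorine and a second vinyl group. The product is an open-chain aldehyde with a fluoroalkene at the other end of the chain. The labelled reaction is `F[C@@H:6]([O:9][CH:4]=[CH2:3])[CH:1]=[CH2:2]>>F/[CH:6]=[CH:1]/[CH2:2][CH2:3][CH:4]=[O:9]`. One bond forms, C3-C2, and one bond breaks, O9-C6. At the transition state the reacting atoms form a ring of six atoms in a chair shape.

Bond by bond, the Wiberg order (IAO basis, at B3LYP-D3(BJ)/def2-SVP) at the reactant end of the path, then at the transition state, then at the product end: C3-C2 0.00, 0.32, 0.99; O9-C6 0.98, 0.41, 0.00; C4-O9 1.03, 1.39, 1.94; C6-C1 1.01, 1.33, 1.88; C3-C4 1.90, 1.51, 0.99; C1-C2 1.97, 1.55, 1.03. The bond O9-C6 joins the ether oxygen to the fluorine-bearing carbon, and C3-C2 links the two terminal methylene carbons of the vinyl groups; in the calculation, of the bonds that form or break, O9-C6, which breaks, has come furthest at the transition state, 58% of its change in bond order, and C3-C2, which forms, least, 32%. The synchronicity at the transition state is 0.71: it is counted only over the bonds that form or break (C3-C2 and O9-C6), not over those that only change their order, and 1 would mean that all of them have gone through the same share of their change in bond order.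

Again reactant end, transition state, product end of the path: the labelled atoms' IAO charges, at B3LYP-D3(BJ)/def2-SVP, in e: C3 -0.35, -0.32, -0.29; C4 0.06, 0.13, 0.27; O9 -0.32, -0.43, -0.36; C6 0.36, 0.30, 0.15; C1 -0.14, -0.21, -0.20; C2 -0.27, -0.22, -0.23. O9 is the ether oxygen of the reactant and the carbonyl oxygen of the aldehyde, bonded on one side to the vinyl carbon C4 and on the other to C6; among the labelled atoms O9 has become more negative by 0.11 e on the way to the transition state, more than any other. About half of the shift in charge on the labelled atoms is done by the transition state. Reactant end of the path, transition state, product end: in that order, the sum of the Wiberg orders of the changing bonds that end at one atom: O9 (O9-C6 and C4-O9): 2.01, 1.80, 1.94, the transition state's the lowest of the three. For the passage of the allyl vinyl ether through the chair-shaped ring the calculation gives a barrier in electronic energy above the reactant at its lowest located minimum at ωB97M-V/def2-TZVP//B3LYP-D3(BJ)/def2-SVP in the gas phase that comes to 36.1 kcal/mol.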